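`[CH2:4]=[N+:2]=[N-:1].COB(OC)/[CH:3]=[CH:8]/C`

The bond changes of this cycloaddition are confined to a ring of five atoms, N1, N2, C4, C8 and C3. Three of them come from diazomethane, `[CH2:4]=[N+:2]=[N-:1]`, where C4 is the methylene carbon, N2 the central nitrogen with the formal positive charge, and N1 the terminal nitrogen with the formal negative charge. The other two come from the alkenyl boronic ester `COB(OC)/[CH:3]=[CH:8]/C`. There C3 carries the dimethoxyboryl group and C8 carries the methyl group, and the two substituents stand trans across the double bond.

The product `COB(OC)[C@H:3]1[N:1]=[N:2][CH2:4][C@@H:8]1C` is a five-membered heterocycle. Reading reactants against product gives the list of changes. The bond C4-C8 forms, joining the methylene carbon to the methyl-bearing carbon. The bond N1-C3 forms, joining the terminal nitrogen to the boron-bearing carbon. Within the alkene, C8-C3 drops to a single bond, and within the dipole C4-N2 drops to a single bond. The formal charges on N2 and N1 are absent in the product as drawn. Both C3 and C8 are stereocentres in the ring.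

The drawn structures leave several matters open. How high does the energy stand at the top of the path? Where within the span of bond changes does the transition state lie? How long are C4-C8 and N1-C3 there, and what bond orders do they carry? Does the path show one episode of bond change or several?

Two conventions are needed for what comes next. For all energies, the level is B3LYP-D3(BJ)/def2-SVP in the gas phase and the energies are given in electronic energy, unless something else is named; a barrier is counted from the complex of the two partners. For the bonding descriptors, bond orders are Wiberg bond orders in the IAO basis and charges are IAO charges.

On the general form of the path, along the path the bonds change in one stage. The point to examine is then the energy maximum, with attention to the two contacts across which the partners meet. In the computed path, 34% into the stretch of the path in which the bonds change, the electronic energy at B3LYP-D3(BJ)/def2-SVP in the gas phase stands at 15.6 kcal/mol above the complex of the two partners; C4-C8 is 2.15 Å long (bond order 0.39), N1-C3 is 2.45 Å long (0.23). As to its location, judged by how far the bond changes have come, the transition state is early. The height of this point corresponds to a barrier in electronic energy above the complex of the two partners at B3LYP-D3(BJ)/def2-SVP in the gas phase that comes to 15.6 kcal/mol. A single-point evaluation on the same geometries yields a barrier in electronic energy above the complex of the two partners at ωB97M-V/def2-TZVP//B3LYP-D3(BJ)/def2-SVP in the gas phase that comes to 17.3 kcal/mol.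

For each of the two new bonds the calculation also marks a midpoint of its own change. For the carbon-carbon contact, C4-C8 is half changed at 40% of the stretch of the path in which the bonds change. For the nitrogen-carbon contact, N1-C3 is half changed at 56% of that stretch. What this case shows about the two bonds is limited to these positions and to the lengths and bond orders given at the individual points.

It remains to look at the product side of the path, where the question is what separates the two contacts from the ring bonds of the heterocycle and where the energy stands relative to the starting complex. At that stage, 76% into the stretch of the path in which the bonds change, the electronic energy at B3LYP-D3(BJ)/def2-SVP in the gas phase stands at 6.4 kcal/mol below the complex of the two partners; C4-C8 is 1.59 Å long (bond order 0.93), N1-C3 is 2.02 Å long (0.66).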